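One look at the structures: `O=[C:2]=[C:9](Br)Br.C[C:4]#[CH:5]>>C[C:4]1=[CH:5][C:9](Br)(Br)[C:2]1=O`. The forecaster reasoned that C2 would be the electrophilic site. It expected the alkyne to hand a pi pair to C2 through C4. The forecaster thought the bond between C9 and C5 would lag behind. It reasoned that the methyl group on C4 could not help positive charge left on C5, and it concluded that this second bond would stay long at the transition state. The forecaster argued that an alkyne would be a poorer partner than an alkene because its linear carbons would have to bend. The two bromines on C9 should make C2 more electrophilic and should keep the barrier from climbing further. The barrier should still lie above that of a simple alkene. C2-C4 should be well on its way to a single bond at the transition state, and C9-C5 should be far longer. The forecaster concluded that a well-advanced first bond and a barely started second bond would average out to a central transition state.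

Now I turn to the calculation. I name the step.

The step drawn here, read from left to right, is a [2+2] cycloaddition of a ketene with an alkyne to a cyclobutenone.

I fix the players next. Partner A is `O=[C:2]=[C:9](Br)Br`, which bears C2 and C9, and partner B is `[CH:5]#[C:4]C`, which bears C4 and C5. I read the drawing once more and commit to it. C9 carries both bromines. C2 carries the oxygen. The methyl group stands on C4, and C5 bears a hydrogen. The new bonds are C9-C5 and C2-C4. The product closes a four-membered ring of C2, C4, C5 and C9.

I go to the saddle point. The optimised structure has a single imaginary frequency of 146i cm-1. That settles what I am looking at, so I measure. The calculation places C9-C5 measuring 2.69 Å at the transition state. The forecast of 2.50 Å for C9-C5 came out 0.19 Å too short. For the other forming bond I get C2-C4 measuring 1.69 Å. The forecast of 1.98 Å for C2-C4 came out 0.29 Å too long. In the closed ring I find C9-C5 measuring 1.50 Å at the product end of the path and C2-C4 measuring 1.50 Å.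

Lengths alone leave me short, and I want a scale for the bonds. Charges are IAO charges and bond orders are Wiberg bond orders in the IAO basis, at B3LYP-D3(BJ)/def2-SVP. The saddle point carries a bond order of 0.19 for C9-C5 at the transition state and a bond order of 0.59 for C2-C4. Inside the partners I read a bond order of 1.37 for C9-C2 and a bond order of 2.23 for C4-C5. I convert the forming bonds to progress. C9-C5 stands at 18% of its change in bond order. C2-C4 stands at 60% of its change in bond order. I look at the motion over the saddle point as well. Of the stretching of the two forming bonds in the imaginary mode, C2-C4 makes up 91%. One figure remains for the position on the path. On average the two forming bonds stand at 39% of their change in bond order at the transition state. The blind forecast that the transition state would be central does not hold: the transition state is early.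

Which way does charge go between the partners? I start from the frontier orbitals. The gap from the HOMO of partner B to the LUMO of partner A at B3LYP-D3(BJ)/def2-SVP, 4.6 eV, is smaller than the gap from the HOMO of partner A to the LUMO of partner B at B3LYP-D3(BJ)/def2-SVP, 7.8 eV. I check that against the atoms and the fragments. Partner B has given up 0.28 e of charge at the transition state, and partner A has taken up 0.28 e of charge at the transition state. At C5 I set C5 with a charge of -0.24 e at the reactant end of the path beside C5 with a charge of -0.09 e at the transition state. At C2 I set C2 with a charge of 0.42 e at the reactant end of the path beside C2 with a charge of 0.31 e at the transition state.

Now I am ready for energies. The level is ωB97M-V/def2-TZVP//B3LYP-D3(BJ)/def2-SVP in the gas phase and the energies are given in electronic energy, unless something else is named; a barrier is counted from the separated molecules. I begin with the end points of the step. Between them the calculation gives a -52.1 kcal/mol reaction energy in electronic energy between the separate, relaxed molecules of the two sides at ωB97M-V/def2-TZVP//B3LYP-D3(BJ)/def2-SVP in the gas phase. Then I split the climb into its parts, the cost of bending each partner and the return from their contact. The 33.3 kcal/mol of electronic energy to distort partner A, the 8.8 kcal/mol of electronic energy to distort partner B and the electronic interaction energy of -25.3 kcal/mol between them add up to the barrier of 16.8 kcal/mol in electronic energy above the separated molecules at B3LYP-D3(BJ)/def2-SVP in the gas phase.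

One question remains. How high is the barrier? The barrier in electronic energy above the separated molecules in the gas phase, always with the saddle point and the minima on both sides as optimised at B3LYP-D3(BJ)/def2-SVP, comes to 16.8 kcal/mol at B3LYP-D3(BJ)/def2-SVP, 13.9 kcal/mol at B3LYP-D3(BJ)/6-31G(d), 13.5 kcal/mol at PBE0-D3(BJ)/def2-SVP, 21.0 kcal/mol at ωB97X-D/def2-SVP and 23.1 kcal/mol at ωB97M-V/def2-TZVP. The blind forecast of 28.0 kcal/mol for the barrier in electronic energy above the separated molecules at ωB97M-V/def2-TZVP//B3LYP-D3(BJ)/def2-SVP in the gas phase came out 4.9 kcal/mol too high.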